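Which bonds change when `COc1ccccc1[S@:6](=O)[O:5][CH2:2][C:1](C)=[CH2:9]>>COc1ccccc1[S:6](=O)([CH2:9][C:1](C)=[CH2:2])=[O:5]` runs from left to right, and what sits at the reacting atoms?

C9-S6 has to be made and C2-O5 has to be broken. As drawn, from left to right, this step is a [2,3] rearrangement of an allyl sulfinate to an allyl sulfone.

In the reactant, S6 is a stereocentre as drawn and bears three groups: a doubly bonded oxygen, the single-bonded O5, and a benzene ring with a methoxy group on the carbon next to the one bonded to sulfur. O5 links S6 to C2, a methylene carbon. C2 is bonded to C1, which carries a methyl group and a double bond to C9, a methylene end. C2 and C9 are the two outer carbons of the allyl unit, with C1 between them. The new sulfur-carbon bond goes to C9, the outer carbon that stands apart from oxygen in the reactant. C1-C2 rises to a double bond, C9-C1 drops to a single bond, and O5-S6 rises to a double bond. In the product, S6 bears four groups: two doubly bonded oxygens, the benzene ring and C9, and it is drawn with no stereocentre. C2 is now the methylene end of the double bond, and C1 keeps its methyl group. At the saddle point, S6, O5, C2, C1 and C9 form a ring of five atoms.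

One level serves throughout, B3LYP-D3(BJ)/def2-SVP, and the energies are electronic; no structure was relaxed in a solvent model: each such model acts on the gas-phase geometries as they are; each barrier stands above the reactant at its lowest located minimum. This step's barrier stands at 38.7 kcal/mol in the gas phase and at 35.6 kcal/mol in a conductor-like polarizable continuum model of acetonitrile: a change of -3.1 kcal/mol. Among the steps counted for the class, 98 in all, this change of medium moves the barrier by -3.2 kcal/mol in the median; -4.6 kcal/mol to -2.5 kcal/mol covers eight of ten steps; this step does not belong to those counted and lies within that span. Where a further step of this class comes in, the barrier in the conductor-like model of acetonitrile is estimated as the one in the gas phase less 3.2 kcal/mol; that estimate has a margin of 1.4 kcal/mol, the farthest that the span runs from its median; the margin is on the shift alone, not on how true the continuum model is. Worked through for this step, 38.7 kcal/mol less 3.2 kcal/mol equals 35.5 kcal/mol, and the calculation in the conductor-like model of acetonitrile has 35.6 kcal/mol, and that leaves 0.1 kcal/mol, inside the margin; the barrier in the gas phase, left as it is, lies 3.1 kcal/mol from the value computed in the conductor-like model of acetonitrile.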